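The ring in which the bonds change holds six atoms at the saddle point of `F[C:4]([CH:5]=[CH2:6])=[CH2:2].CSC1=CC(=O)[CH:8]=[CH:7]C1=O>>CSC1=CC(=O)[C@H:8]2[CH2:2][C:4](F)=[CH:5][CH2:6][C@H:7]2C1=O`: C2, C4, C5, C6, C7 and C8. The step drawn here, read from left to right, is a Diels-Alder reaction.

What can be read from the drawing alone? C2, C4, C5 and C6 are the chain of four carbons, with the fluorine on C4. C7 and C8 are the two doubly bonded carbons in the ring that carries the two carbonyl groups, on the side away from the methylthio group. Two bonds form, C6-C7 and C2-C8. C5-C4 rises to a double bond, and C6-C5, C4-C2 and C7-C8 each drop to a single bond. The saddle point of this step is exo.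

Before any barrier is quoted, what has to be known? Its level. The saddle point and the minima on both sides were optimised at B3LYP-D3(BJ)/def2-SVP, and every other level here is a single point on those geometries. Three things are then open. How high is the barrier at each level? What does the reaction energy come to at each? How far does each single point stand from the level of the optimised structures?

The setting, unless another is named: electronic energy, B3LYP-D3(BJ)/def2-SVP, the gas phase, with a barrier measured from the separated molecules. For the optimised structures, the calculation finds a barrier that comes to 10.7 kcal/mol in electronic energy above the separated molecules at B3LYP-D3(BJ)/def2-SVP in the gas phase. Is that number tied to its level? One single point yields a barrier that comes to 17.1 kcal/mol in electronic energy above the separated molecules at ωB97M-V/def2-TZVP//B3LYP-D3(BJ)/def2-SVP in the gas phase. A second single point brings a barrier that comes to 16.0 kcal/mol in electronic energy above the separated molecules at ωB97X-D/6-311+G(d,p)//B3LYP-D3(BJ)/def2-SVP in the gas phase.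

And the two ends of the step? The optimised structures give a reaction energy that comes to -43.5 kcal/mol in electronic energy between the separate, relaxed molecules of the two sides at B3LYP-D3(BJ)/def2-SVP in the gas phase. The single point taken above returns a reaction energy that comes to -45.0 kcal/mol in electronic energy between the separate, relaxed molecules of the two sides at ωB97M-V/def2-TZVP//B3LYP-D3(BJ)/def2-SVP in the gas phase. The remaining one returns a reaction energy that comes to -46.8 kcal/mol in electronic energy between the separate, relaxed molecules of the two sides at ωB97X-D/6-311+G(d,p)//B3LYP-D3(BJ)/def2-SVP in the gas phase.

What separates each barrier from the one at the level of the optimised structures? From B3LYP-D3(BJ)/def2-SVP to ωB97M-V/def2-TZVP//B3LYP-D3(BJ)/def2-SVP the barrier, counted from the separated molecules, rises by 6.4 kcal/mol; both barriers are in electronic energy in the gas phase. For the second single point, from B3LYP-D3(BJ)/def2-SVP to ωB97X-D/6-311+G(d,p)//B3LYP-D3(BJ)/def2-SVP the barrier, counted from the separated molecules, rises by 5.3 kcal/mol; both barriers are in electronic energy in the gas phase.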